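Before anything is claimed, look at what is drawn: `CS(=O)(=O)[N:2]=[N+:3]=[N-:5].COC[C:6](C)=[CH2:9]>>COC[C@:6]1(C)[N:5]=[N:3][N:2](S(C)(=O)=O)[CH2:9]1`. The azide nitrogen N2 carries the methanesulfonyl group, N3 stands in the middle of the chain, and N5 is the bare terminal nitrogen. On the alkene, C6 carries a methyl group and a methoxymethyl group, while C9 is an unsubstituted methylene end. The step drawn here, read from left to right, is a 1,3-dipolar cycloaddition of an azide to an alkene. Two new bonds appear in the product, N2-C9 and N5-C6, and a ring of five atoms closes through N2, N3, N5, C6 and C9. C9-C6 drops to a single bond, and N2-N3 drops to a single bond as well.

A sceptic wants more than a drawing here. How high is the barrier on the way to that ring? High above what, exactly? Does the answer stay put when the starting point is moved, when the method is exchanged on the same geometries, when the surroundings are changed? Each question needs its own number.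

A figure needs its conditions named: here the level is ωB97M-V/def2-TZVP//B3LYP-D3(BJ)/def2-SVP in the gas phase, energies are told in electronic energy and a barrier is measured from the separated molecules, save where something else is named. On those terms the calculation finds a 20.2 kcal/mol barrier above the separated molecules, in electronic energy at ωB97M-V/def2-TZVP//B3LYP-D3(BJ)/def2-SVP in the gas phase.

But what exactly is the zero of that count? Does the figure move when the count starts elsewhere? The saddle point then carries a 25.4 kcal/mol barrier above the complex of the two partners, in electronic energy at ωB97M-V/def2-TZVP//B3LYP-D3(BJ)/def2-SVP in the gas phase. How far apart do the two zeros lie at the level of the geometries? Counted from the complex of the two partners the barrier in electronic energy at B3LYP-D3(BJ)/def2-SVP in the gas phase is 9.1 kcal/mol higher than counted from the separated molecules. Keep basis-set superposition in mind: with a double-zeta basis, partners that sit close use each other's basis functions, so the complex and the saddle point both come out a few kcal/mol too low relative to the separated molecules.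

The next doubt concerns the method. Hold the structures fixed and exchange only the energy evaluation: does the figure move? One set of structures, the saddle point and the minima on both sides as optimised at B3LYP-D3(BJ)/def2-SVP, gives a barrier in electronic energy above the separated molecules in the gas phase of 13.1 kcal/mol at B3LYP-D3(BJ)/def2-SVP, 12.2 kcal/mol at B3LYP-D3(BJ)/6-31G(d), 17.8 kcal/mol at B3LYP-D3(BJ)/def2-TZVP, 17.6 kcal/mol at PBE0-D3(BJ)/def2-TZVP and 20.2 kcal/mol at ωB97M-V/def2-TZVP. Which shift belongs to which exchange, counted against the level that produced the geometries? From B3LYP-D3(BJ)/def2-SVP to B3LYP-D3(BJ)/def2-TZVP//B3LYP-D3(BJ)/def2-SVP the barrier, counted from the separated molecules, rises by 4.7 kcal/mol; both barriers are in electronic energy in the gas phase. Likewise, from B3LYP-D3(BJ)/def2-SVP to PBE0-D3(BJ)/def2-TZVP//B3LYP-D3(BJ)/def2-SVP the barrier, counted from the separated molecules, rises by 4.5 kcal/mol; both barriers are in electronic energy in the gas phase. In the third comparison, from B3LYP-D3(BJ)/def2-SVP to B3LYP-D3(BJ)/6-31G(d)//B3LYP-D3(BJ)/def2-SVP the barrier, counted from the separated molecules, moves by 0.9 kcal/mol: the two values count as about the same; both barriers are in electronic energy in the gas phase.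

Last come the surroundings. Does a continuum around the molecules move the barrier, and by how much? Two solvents and two continuum models make four cases to check. At B3LYP-D3(BJ)/def2-SVP, in electronic energy, a conductor-like polarizable continuum model of acetonitrile in place of the gas phase raises the barrier, counted from the separated molecules, by 1.4 kcal/mol. In the second case, at B3LYP-D3(BJ)/def2-SVP, in electronic energy, the SMD (solvation model based on density) continuum model of acetonitrile in place of the gas phase moves the barrier, counted from the separated molecules, by 0.4 kcal/mol: the two values count as about the same. In the third, at B3LYP-D3(BJ)/def2-SVP, in electronic energy, a conductor-like polarizable continuum model of toluene in place of the gas phase moves the barrier, counted from the separated molecules, by 0.8 kcal/mol: the two values count as about the same. In the fourth, at B3LYP-D3(BJ)/def2-SVP, in electronic energy, the SMD (solvation model based on density) continuum model of toluene in place of the gas phase moves the barrier, counted from the separated molecules, by 0.7 kcal/mol: the two values count as about the same.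

One question remains: where does the step lead once the ring has closed? The step has a reaction energy that comes to -23.5 kcal/mol between the minima at the two ends of the path, in electronic energy at ωB97M-V/def2-TZVP//B3LYP-D3(BJ)/def2-SVP in the gas phase. The path has a reaction energy that comes to -17.9 kcal/mol between the minima at the two ends of the path, in electronic energy at B3LYP-D3(BJ)/def2-SVP in the gas phase.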